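`c1cccc(c1CNC(c1c([c:3]([n:4](-[c:2]2[c:1](ccc[cH:7]2)F)[n:5]1)[CH:6]1CC1)Br)=O)OCC(F)(F)F` is molecule A, and we walk it from the trifluoroethoxy tail. That ether oxygen sits on a benzene ring, the neighbouring ring carbon carries a methylene, and the methylene leads us to an amide nitrogen. Across the carbonyl we step onto a pyrazole ring with a bromine on the next carbon, and past it we meet C3, which holds a cyclopropyl ring, and then N4. The bond N4-C2 runs out to a fluorophenyl ring, and that bond is our moving part. Energies and geometries come from a neural network potential named OrbMol v2. Next to the axis of molecule A, N5 is bare, C3 bears a branched alkyl carbon, C7 bears a hydrogen and C1 bears a fluorine. Going through the plane brings C3 of molecule A past C7 and N5 past C1. In each the step is a biaryl-type turn through the plane.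

Next on the board is `c1c[c:13](F)[c:14](-[n:16]2[n:12]nc([c:10]2[CH:9](C)C)C(Nc2ccc3c(n2)cccc3)=O)[cH:11]c1`, molecule B. We start at its quinoline, whose ring carbon beside the ring nitrogen holds an amide nitrogen. The carbonyl carries us onto a triazole ring, and we go round past C10, which holds an isopropyl group, to N16. The bond N16-C14 joins that ring to a fluorophenyl ring, and here it is the bond that turns. Of the four atoms beside the axis of molecule B, N12 is bare, C10 bears a branched alkyl carbon, C11 bears a hydrogen and C13 bears a fluorine. Going through the plane brings C10 of molecule B past C11 and N12 past C13.

Last comes `c1(cc(C(=O)O/N=C2/[c:19]3c(CCC2)o[n:20][c:21]3-[c:18]2[c:23]([F:22])ccc[cH:17]2)ccc1)NC(=O)c1cc(F)ccc1`, molecule C. We enter at its fluorobenzoyl end, cross an amide to a benzene ring, and leave that ring through an ester whose oxygen sits on an oxime nitrogen. The oxime carbon belongs to a carbocyclic ring, and the next atom along is C19 of an isoxazole. From C19 we step to C21, where C18-C21 carries the fluorophenyl ring, and this bond turns. Next to the axis of molecule C, C17 bears a hydrogen, C23 bears a fluorine, N20 is bare and C19 belongs to a fused ring. Going through the plane brings C23 of molecule C past N20 and C17 past C19.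

The potential mimics ωB97M-V with def2-TZVPD. We now set the three axes in a row on the board. How do these barriers rank? Barriers count from the first minimum, in gas-phase electronic energy. Starting from the pyrazole, we read a saddle point 9.6 kcal/mol above the start for molecule A. Each barrier comes from one starting conformer only. The angle between the two ring planes of molecule A is about 55° before the turn, 7° at the saddle point and about 65° after the turn. Where C3 of molecule A passes C7, H6···H7 closes to 2.28 Å in the transition structure. The end of molecule A lies 1.2 kcal/mol above the start. Each molecule has one computed transition state here, and others may exist.

We move to the triazole and find a 15.3 kcal/mol barrier for molecule B. The angle between the two ring planes of molecule B goes from about 65° before the turn to 11° at the transition state and to about 65° after the turn. At the saddle point, where C10 of molecule B meets C11, H9···H11 is down to 1.69 Å. The end of molecule B lies at 0.0 kcal/mol against the start, which counts as level.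

On the isoxazole we write down a barrier of 3.7 kcal/mol for molecule C. The molecules differ in more than the groups beside the axis. The angle between the two ring planes of molecule C goes from about 50° before the turn to 3° at the saddle point and to about 50° after the turn. At the saddle point, where C23 of molecule C meets N20, F22···N20 is down to 2.56 Å. The end minus the start of molecule C is 0.2 kcal/mol, too little to call one the lower. From the lowest barrier to the highest the order is molecule C, molecule A, molecule B.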